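The hydroxymethyl member is `OC[C:3](/[CH:5]=[CH:2]\[CH:9]=[CH2:7])=[CH2:1]>>OC[C:3]1=[CH:5][CH:2]=[CH:9][CH2:7][CH2:1]1`, and the methoxycarbonyloxy member is `COC(=O)O[C:3](/[CH:5]=[CH:2]\[CH:9]=[CH2:7])=[CH2:1]>>COC(=O)O[C:3]1=[CH:5][CH:2]=[CH:9][CH2:7][CH2:1]1`. One class holds both reactions shown: taken from left to right as drawn, either one is a 6 pi electrocyclic ring closure.

The single change between the two: the hydroxymethyl member has a hydroxymethyl group on C3, where the methoxycarbonyloxy member has a methoxycarbonyloxy group. The hydroxymethyl member ties its group to C3 through the methylene carbon, the methoxycarbonyloxy member through an oxygen atom. Left-hand side of each member: an open chain of six carbons, running C1, C3, C5, C2, C9, C7, with three double bonds, at C3-C1, C2-C5 and C7-C9. Right-hand side of each member: a six-membered carbon ring. The bond changes are the same in both members. C7-C1 is the new bond, joining the two chain ends and closing the ring. C5-C3 and C9-C2 each rise to a double bond. C3-C1, C2-C5 and C7-C9 each drop to a single bond. Now the position of the changed group. It stands directly on C3 on both sides, an atom whose bonds change. On the left-hand side C3 is the second atom of the chain, bonded to the chain end C1 and to C5. On the right-hand side C3 is a ring atom next to C1, which is one end of the new bond.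

Gas phase and electronic energy are common to the four reaction energies; reactants and products keep the structures optimised at B3LYP-D3(BJ)/def2-SVP, at whichever level their energy is computed; one definition serves both members: right-hand side less left-hand side, taken between the reactant and the product, each at its lowest located minimum; a difference of 1.0 kcal/mol or less is too close to call; above that, the lower reaction energy is the more negative or less positive one.

The hydroxymethyl member has a reaction energy of -21.3 kcal/mol at M06-2X/def2-TZVP, the methoxycarbonyloxy member one of -20.5 kcal/mol; neither is named as the lower, since 0.8 kcal/mol is too close to call.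

The hydroxymethyl member's reaction energy at ωB97M-V/def2-TZVP amounts to -23.1 kcal/mol, the methoxycarbonyloxy member's to -22.0 kcal/mol; the two differ by 1.1 kcal/mol, with the hydroxymethyl member the lower.

The difference, the methoxycarbonyloxy member's reaction energy less the hydroxymethyl member's, is what a formal exchange would cost or give: the methoxycarbonyloxy member's reaction forwards together with the hydroxymethyl member's backwards.

The shifts from M06-2X/def2-TZVP to ωB97M-V/def2-TZVP are -1.8 kcal/mol (the hydroxymethyl member) and -1.5 kcal/mol (the methoxycarbonyloxy member); the difference reads +0.8 kcal/mol at M06-2X/def2-TZVP and +1.1 kcal/mol at ωB97M-V/def2-TZVP and so changes by 0.3 kcal/mol.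

Within the class (108 counted pairs from 88 reactions), the median sizes are 1.6 kcal/mol for the shift of a reaction energy and 0.3 kcal/mol for the change of a difference; in eight pairs out of ten the change stays at 0.5 kcal/mol or less; of 57 pairs with a lower member at M06-2X/def2-TZVP, that member is still the lower at ωB97M-V/def2-TZVP in 46, the other one in none, and the call is too close in 11; this pair is one of the pairs counted for the class.

If a pair is a new one of this class, the difference at M06-2X/def2-TZVP is kept as the estimate at ωB97M-V/def2-TZVP, with 0.5 kcal/mol either way covering eight cases out of ten; the ranking is kept in 46 of 57 ranked pairs; single reaction energies are shifted at least twice as much, 1.6 kcal/mol against 0.3 kcal/mol in the median; the 0.5 kcal/mol reflects how the differences scatter, not how accurate either level is.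

This pair: a change of 0.3 kcal/mol in the difference, within the 0.5 kcal/mol that covers eight pairs in ten; and a ranking is possible at ωB97M-V/def2-TZVP (the hydroxymethyl member lower) but not at M06-2X/def2-TZVP.

How often such an estimate holds was counted on some computed cases of the class; for further cases it may hold less often.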